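What is actually on the page? `CN(C)[c:10]1[n:9][n:4][cH:8][n:7][n:5]1.C[CH:3]=[CH2:2]>>CN(C)[C@:10]12[N:9]=[N:4][C@H:8]([N:7]=[N:5]1)[CH2:2][C@@H:3]2C`. The ring of `CN(C)[c:10]1[n:9][n:4][cH:8][n:7][n:5]1` has six atoms, four of them nitrogen. C10 carries the dimethylamino group and has N5 and N9 as ring neighbours; C8 carries a hydrogen and has N4 and N7 as ring neighbours. In `[CH2:2]=[CH:3]C`, C3 carries the methyl group and C2 is the methylene end.

The drawing says which atoms meet: C10-C3 forms at the carbon with the methyl group, and C8-C2 forms at the methylene end. C3-C2 drops to a single bond. The ring bonds C10-N5, C10-N9, N7-C8 and N4-C8 drop to single bonds, while N5-N7 and N9-N4 rise to double bonds. As drawn, from left to right, this step is a Diels-Alder reaction of an azine with an alkene or allene.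

A sceptic stops at the word barrier. How high is the pass between these two ends? From where is it counted? How much of the number belongs to the method? A figure means nothing until its terms are declared. The setting, unless another is named: electronic energy, ωB97M-V/def2-TZVP//B3LYP-D3(BJ)/def2-SVP, the gas phase, with a barrier measured from the separated molecules.

With those terms fixed, the saddle point carries a 17.8 kcal/mol barrier above the separated molecules, in electronic energy at ωB97M-V/def2-TZVP//B3LYP-D3(BJ)/def2-SVP in the gas phase. Is that the only honest figure? Two partners offer two starting points: the separated molecules, and the complex that they form. Quoted from the complex, the same saddle point carries a 22.5 kcal/mol barrier above the complex of the two partners, in electronic energy at ωB97M-V/def2-TZVP//B3LYP-D3(BJ)/def2-SVP in the gas phase.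

What must be known next is the gap between the two starting points at the level that produced the structures. Counted from the complex of the two partners the barrier in electronic energy at B3LYP-D3(BJ)/def2-SVP in the gas phase is 6.0 kcal/mol higher than counted from the separated molecules. One caution: in a basis of this size each partner borrows the other's basis functions once the two are close, which lowers the complex and the transition state by a few kcal/mol against the separated molecules (basis-set superposition).

Now the method itself comes under test. What happens to the barrier when the structures stay fixed and only the energy evaluation changes? Keeping the structures of the saddle point and of the minima on both sides as B3LYP-D3(BJ)/def2-SVP gave them, the barrier in electronic energy above the separated molecules in the gas phase is 14.9 kcal/mol at B3LYP-D3(BJ)/def2-SVP, 14.7 kcal/mol at M06-2X/6-311+G(d,p), 13.6 kcal/mol at M06-2X/6-31G(d) and 17.8 kcal/mol at ωB97M-V/def2-TZVP.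

How far does the number move in each pairing? From B3LYP-D3(BJ)/def2-SVP to M06-2X/6-311+G(d,p)//B3LYP-D3(BJ)/def2-SVP the barrier, counted from the separated molecules, moves by 0.2 kcal/mol: the two values count as about the same; both barriers are in electronic energy in the gas phase. The second pairing needs the same check. From B3LYP-D3(BJ)/def2-SVP to M06-2X/6-31G(d)//B3LYP-D3(BJ)/def2-SVP the barrier, counted from the separated molecules, falls by 1.3 kcal/mol; both barriers are in electronic energy in the gas phase.

One question remains: where does the step lead once both new bonds stand? The step has a reaction energy that comes to -12.6 kcal/mol between the minima at the two ends of the path, in electronic energy at ωB97M-V/def2-TZVP//B3LYP-D3(BJ)/def2-SVP in the gas phase. It also has a reaction energy that comes to -3.8 kcal/mol between the minima at the two ends of the path, in electronic energy at B3LYP-D3(BJ)/def2-SVP in the gas phase.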